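Let us begin with what the forecaster has in front of it: the structures, the bonds that change, the level and the medium, and no number from the calculation at all. We put the same drawing on the board: `O=c1o[cH:3][c:5](C(F)(F)F)[cH:4][cH:2]1.CCOC(=O)[C:9]#[CH:8]>>CCOC(=O)[C:9]1=[CH:8][C@@H:3]2OC(=O)[C@H:2]1[CH:4]=[C:5]2C(F)(F)F`. As drawn, from left to right, this step is a Diels-Alder reaction of a 2-pyrone with an alkyne. Partner A is `O=c1[cH:2][cH:4][c:5](C(F)(F)F)[cH:3]o1`, which bears C2, C3, C4 and C5, and partner B is `[CH:8]#[C:9]C(=O)OCC`, which bears C8 and C9. Let us walk round the ring of partner A. From the ring oxygen we reach C3, then C5 with its trifluoromethyl group, then C4, then C2, and C2 is joined to the ring carbonyl carbon, which closes the six-membered ring back to the oxygen. Partner B carries the ester group on C9, and C8 at the far end of the triple bond bears a hydrogen. Two bonds form, C2-C9 and C3-C8, and the ring oxygen and the carbonyl stay in place as a bridge in the product.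

Now we think along with the forecaster. The forecaster reasoned, mistakenly, that the lone pair of the ring oxygen should push electron density onto C3; that lone pair in fact enriches C5 and C2, and C3 is the electrophilic end of the diene. It reasoned that the carbonyl beside C2 should withdraw density from that end, which is probably also mistaken, as that group draws π density mainly from C4 and C3. The ester group on C9 was thought to make the remote carbon C8 the most electrophilic position. From its mistaken picture of the ring, the forecaster concluded that C3 should pair with C8 as the natural match. It expected the C3-C8 distance at the transition state to be clearly the shorter of the two, with C2-C9 noticeably stretched. On the barrier, the forecaster argued that withdrawing groups on both partners should put it above that of a simple diene with a simple alkyne. It thought the ring would have to give up conjugation, and it reasoned that the rigid linear alkyne would add further cost. The forecaster pictured a saddle point with neither new bond near its final length. It concluded that the transition state would stand in the middle of the path.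

We turn to the calculation, and from here on energies are given in electronic energy at ωB97M-V/def2-TZVP//B3LYP-D3(BJ)/def2-SVP in the gas phase, unless something else is named, and a barrier is counted from the separated molecules. The path has a single stage. Where do the frontier orbitals of the two molecules sit? The calculation places the HOMO of partner A at -7.3 eV at B3LYP-D3(BJ)/def2-SVP and the LUMO of partner A at -2.4 eV at B3LYP-D3(BJ)/def2-SVP. Beside them we write the HOMO of partner B at -7.8 eV at B3LYP-D3(BJ)/def2-SVP and the LUMO of partner B at -1.4 eV at B3LYP-D3(BJ)/def2-SVP. Pairing each filled level with the empty level across, the gap from the HOMO of partner B to the LUMO of partner A at B3LYP-D3(BJ)/def2-SVP, 5.4 eV, is smaller than the gap from the HOMO of partner A to the LUMO of partner B at B3LYP-D3(BJ)/def2-SVP, 5.9 eV.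

Next we split the climb into the cost of distorting each partner and what the distorted partners then get back from each other. The 21.7 kcal/mol of electronic energy to distort partner A, the 11.5 kcal/mol of electronic energy to distort partner B and the electronic interaction energy of -18.7 kcal/mol between them add up to the barrier of 14.5 kcal/mol in electronic energy above the separated molecules at B3LYP-D3(BJ)/def2-SVP in the gas phase. What happens once a continuum surrounds the molecules? With acetonitrile on the board, going from the gas phase to a conductor-like polarizable continuum model of acetonitrile at B3LYP-D3(BJ)/def2-SVP, in electronic energy, moves the barrier, counted from the separated molecules, by 0.9 kcal/mol, which counts as about the same. With toluene, going from the gas phase to a conductor-like polarizable continuum model of toluene at B3LYP-D3(BJ)/def2-SVP, in electronic energy, moves the barrier, counted from the separated molecules, by 0.5 kcal/mol, which counts as about the same. Looking at both ends of the step, the calculation has a reaction energy in electronic energy between the separate, relaxed molecules of the two sides at ωB97M-V/def2-TZVP//B3LYP-D3(BJ)/def2-SVP in the gas phase that comes to -46.3 kcal/mol. How high is the pass itself? The barrier in electronic energy above the separated molecules in the gas phase, always with the saddle point and the minima on both sides as optimised at B3LYP-D3(BJ)/def2-SVP, comes to 14.5 kcal/mol at B3LYP-D3(BJ)/def2-SVP, 18.9 kcal/mol at B3LYP-D3(BJ)/def2-TZVP, 18.8 kcal/mol at M06-2X/6-311+G(d,p), 17.0 kcal/mol at M06-2X/6-31G(d) and 20.1 kcal/mol at ωB97M-V/def2-TZVP. The blind forecast of 25.0 kcal/mol for the barrier in electronic energy above the separated molecules at ωB97M-V/def2-TZVP//B3LYP-D3(BJ)/def2-SVP in the gas phase came out 4.9 kcal/mol too high.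

Now the geometry of the saddle point. We start at C3, the carbon beside the ring oxygen. The optimised structure has C3-C8 at 2.04 Å at the transition state. The forecast of 2.15 Å for C3-C8 came out 0.11 Å too long, which counts as a hit. Across the ring we go to the carbon bearing the ester group, and the same saddle point shows C2-C9 at 2.43 Å. The forecast of 2.45 Å for C2-C9 came out 0.02 Å too long, which counts as a hit. For scale, the board also gets C3-C8 at 1.52 Å at the product end of the path and C2-C9 at 1.53 Å.

Now we turn from distances to bonding, where bond orders are Wiberg bond orders in the IAO basis, at B3LYP-D3(BJ)/def2-SVP. The two new links show a C3-C8 bond order of 0.42 at the transition state and a C2-C9 bond order of 0.24. Around the ring of partner A we note a C2-C4 bond order of 1.44, a C4-C5 bond order of 1.41 and a C5-C3 bond order of 1.29. Between the alkyne carbons stands a C9-C8 bond order of 2.41. Against the two ends of the path, C3-C8 has made 42% of its change in bond order, and C2-C9 has made 25% of its change in bond order. At the transition state, C3-C8 is further along than C2-C9. On average the two forming bonds stand at 34% of their change in bond order at the transition state. The blind forecast that the transition state would be central does not hold: the transition state is early.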